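What has to happen to the bonds before any energy is worth asking for? In `C=[CH:1]O[CH:3]=[C:4](N)[NH2:5]` two bonds to hydrogen break, C1-H1 and N5-H5. Two bonds form: H5-H1, which gives the hydrogen molecule `[H][H]`, and C3-C1. C1 and C3 are both joined to the ether oxygen, so the new carbon-carbon bond closes a ring of three atoms in `[H]/[N:5]=[C:4](\N)[CH:3]1O[C:1]1=C`. In the drawn structures C4-C3 drops to a single bond and C4-N5 rises to a double bond. The whole change reads `C=[CH:1]O[CH:3]=[C:4](N)[NH2:5]>>[H]/[N:5]=[C:4](\N)[CH:3]1O[C:1]1=C.[H][H]`.

How are these atoms arranged at the top of the path? At the saddle point the reacting atoms H1, C1, C3, C4, N5 and H5 form a ring of six atoms. The saddle point and the minima on both sides of it were optimised at B3LYP-D3(BJ)/def2-SVP in the gas phase; every other level named below is a single point on those structures.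

A sceptic then asks two things. How high is the barrier at the level that found the structures? What do the other levels make of the same saddle point? Before any answer, the convention must be fixed: energies are given in electronic energy at B3LYP-D3(BJ)/def2-SVP in the gas phase, unless something else is named, and a barrier is counted from the minimum at the reactant end of the path.

For the barrier, the answer comes for all three levels side by side: keeping the structures of the saddle point and of the minima on both sides as B3LYP-D3(BJ)/def2-SVP gave them, the barrier in electronic energy above the minimum at the reactant end of the path in the gas phase is 83.2 kcal/mol at B3LYP-D3(BJ)/def2-SVP, 84.6 kcal/mol at B3LYP/def2-SVP and 90.6 kcal/mol at ωB97M-V/def2-TZVP.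

What is the price of the products themselves? The geometry's own level yields a reaction energy of 39.9 kcal/mol in electronic energy between the minima at the two ends of the path at B3LYP-D3(BJ)/def2-SVP in the gas phase. The same question put to the next level brings a reaction energy of 39.7 kcal/mol in electronic energy between the minima at the two ends of the path at B3LYP/def2-SVP//B3LYP-D3(BJ)/def2-SVP in the gas phase. The third level returns a reaction energy of 38.8 kcal/mol in electronic energy between the minima at the two ends of the path at ωB97M-V/def2-TZVP//B3LYP-D3(BJ)/def2-SVP in the gas phase.

What remains is the size of each shift in the barrier against the geometry's own level, taken in the same order of levels. For the single point that keeps the basis set, set against B3LYP-D3(BJ)/def2-SVP, B3LYP/def2-SVP//B3LYP-D3(BJ)/def2-SVP raises the barrier, counted from the minimum at the reactant end of the path, by 1.4 kcal/mol, both in electronic energy in the gas phase. For the remaining single point, set against B3LYP-D3(BJ)/def2-SVP, ωB97M-V/def2-TZVP//B3LYP-D3(BJ)/def2-SVP raises the barrier, counted from the minimum at the reactant end of the path, by 7.3 kcal/mol, both in electronic energy in the gas phase.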